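The groups on and next to the reacting atoms can be read off the drawn reaction, `C/[N:5]=[N+:4](\C)[N-:9]C(=O)C(F)(F)F.C[C:2](CC#N)=[CH2:7]>>C[N:5]1[N:4](C)[N:9](C(=O)C(F)(F)F)[C@@:2](C)(CC#N)[CH2:7]1`. As drawn, from left to right, this step is a 1,3-dipolar cycloaddition of an azimine to an alkene. In the azimine `C/[N:5]=[N+:4](\C)[N-:9]C(=O)C(F)(F)F` the three nitrogens form a chain, N5, N4, N9, with N4 in the middle, bonded to both of the others. As drawn, N5 is joined to N4 by a double bond, N4 carries the formal positive charge and N9 the formal negative charge. N5 bears a methyl group, and N4 bears a second methyl group. N9 bears a trifluoroacetyl group: the carbonyl carbon of that group is bonded directly to N9, and a trifluoromethyl group stands on the carbonyl carbon. The alkene `[CH2:7]=[C:2](C)CC#N` has its double bond between C7 and C2. C7 is a methylene end, with two hydrogens and no other group. C2 carries no hydrogen: it bears a methyl group and a cyanomethyl group, whose methylene stands between C2 and the cyano group.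

The two ends of the nitrogen chain meet the two ends of the double bond. N5-C7 forms, joining the methyl-bearing end of the chain to the methylene end of the alkene. N9-C2 forms, joining the nitrogen with the trifluoroacetyl group to the carbon with the methyl and cyanomethyl groups. In the same step, N5-N4 drops to a single bond and C7-C2 drops to a single bond. Two bonds form, and none breaks. The drawn product `CN1C[C@](C)(CC#N)N(C(=O)C(F)(F)F)N1C` carries no formal charges.

This product is a five-membered ring of three nitrogens and two carbons. Around the ring the atoms run N5, N4, N9, C2, C7 and back to N5. Each ring nitrogen keeps the group it carried: a methyl group on N5, a methyl group on N4, the trifluoroacetyl group on N9. C2 keeps its methyl and cyanomethyl groups and is a stereocentre as drawn, with four different groups on it. C7 is now the ring methylene, bonded to N5 and C2. The transition state of this step has the exo shape.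

Counted from the complex of the two partners, the energies are electronic, at B3LYP-D3(BJ)/def2-SVP in the gas phase; how far a bond has come is measured by the share made of its change in Wiberg bond order from end to end of the path. 11.8 kcal/mol is the barrier, -34.5 kcal/mol the reaction energy. The saddle point in numbers: N5-C7 2.10 Å (bond order 0.42) and N9-C2 2.14 Å (bond order 0.31). At the saddle point the two forming bonds have come 38% of their way on the mean; its class, 45 steps computed alike, has a median of 39%, with eight of ten from 35% to 41%: this step lies inside that span. Of these steps the half with a reaction energy of -26.9 kcal/mol or under has its saddle points at a median of 38%, the other half at 40%: in this class the bonds have come less far at the saddle points of the more downhill steps; this step is of the more downhill half. The 87 classes computed alike, cut in three by their median reaction energies: in the most downhill third (-107.9 kcal/mol to -31.5 kcal/mol) the classes' saddle points lie at a median of 27%, in the middle third at 39%, in the third at the uphill end (-9.5 kcal/mol to +39.7 kcal/mol) at 51%; this step's class, at -26.9 kcal/mol, is of the middle third; for related steps textbooks know this direction, the more downhill the earlier the saddle point, as the Hammond postulate. In this step's class the bonds have come within 4 points of the class's median in eight of ten or more of the steps: so much to allow for on a next step of the class; less far the more downhill that next step is.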